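How high is the barrier of this step, and what margin do I keep on a further step of the same class?

Start with the groups on the reacting atoms of this reaction: `C=C/[CH:2]=[N+:8](/C)[O-:1].N#CC[CH:6]=[CH2:4]>>C=C[C@@H:2]1[N:8](C)[O:1][CH2:4][C@@H:6]1CC#N`. As drawn, from left to right, this step is a 1,3-dipolar cycloaddition of a nitrone to an alkene. In the nitrone, C2 carries one hydrogen and a vinyl group and is double-bonded to N8. N8 carries a methyl group and a positive formal charge, and its other neighbour, O1, carries a negative formal charge. The alkene has two ends: C4 is a methylene end with two hydrogens, and C6 carries one hydrogen and a cyanomethyl group. Two bonds form. C2-C6 closes between the nitrone carbon and the substituted alkene carbon, and O1-C4 closes between the nitrone oxygen and the methylene end. C2-N8 drops to a single bond, and C6-C4 drops to a single bond. At the transition state the reacting atoms form a ring of five atoms, exo with the cyanomethyl group as the reference group. The product has a new ring with no formal charge on N8 or O1, and C2 and C6 now stand as stereocentres, bearing the vinyl group and the cyanomethyl group.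

In this class two molecules meet at the saddle point; level, geometries and harmonic frequencies: B3LYP-D3(BJ)/def2-SVP; ideal gases, 298.15 K, 1 atm each; barriers count from the separated molecules. Zero-point energy, thermal enthalpy and entropy all change on the way up; the first two changes, and minus the temperature times the third, make the electronic barrier a free energy of activation. For this step the calculation gives 10.8 kcal/mol in electronic energy and 25.9 kcal/mol in free energy: its correction is +15.1 kcal/mol. +14.4 kcal/mol is the entropy term by itself: where two molecules moved and turned freely, one unit does so at the saddle point, and the rest has become vibration. In the 318 steps counted for this class the median correction is +14.6 kcal/mol, four in five from +13.6 kcal/mol to +15.5 kcal/mol; this step's correction lies inside that range. The rule to carry over: electronic barrier plus 14.6 kcal/mol gives the barrier in free energy, within 1.0 kcal/mol for at least four in five counted steps. 10.8 kcal/mol plus 14.6 kcal/mol makes 25.4 kcal/mol; computed: 25.9 kcal/mol; the gap, 0.5 kcal/mol, lies inside the margin.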